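`O=c1o[cH:3][cH:7][cH:8][c:5]1F.CS[C:4]#[CH:2]>>CS[C:4]1=[CH:2][C@:5]2(F)C(=O)O[C@H:3]1[CH:7]=[CH:8]2`

`O=c1o[cH:3][cH:7][cH:8][c:5]1F.[CH:2]#[CH:4]>>O=C1O[C@H:3]2[CH:7]=[CH:8][C@:5]1(F)[CH:2]=[CH:4]2`

Each of the two reactions drawn here, read from left to right, is a Diels-Alder reaction of a 2-pyrone with an alkyne.

The single change between the two structures is the group on C4 of the alkyne: the methylthio member carries a methylthio group there, and the hydrogen member carries a hydrogen atom, its alkyne being acetylene. C2, the other alkyne carbon, bears hydrogen in both members. The second partner is the same in both: a six-membered pyrone ring made up of a ring oxygen, a carbonyl carbon and the four carbons C5, C8, C7 and C3. Fluorine stands on C5, next to the carbonyl carbon, and C3 is bonded to the ring oxygen. In each reaction two bonds form, C5-C2 and C3-C4, and none breaks. C2-C4 changes from a triple to a double bond, C5-C8 and C7-C3 each drop to a single bond, and C8-C7 rises to a double bond. The varied group sits directly on C4, an atom that gains a bond. Each product is a bridged bicycle with C3 and C5 as bridgeheads, joined by three two-atom bridges: C7 with C8, C2 with C4, and the carbonyl carbon with the ring oxygen. Fluorine stands on bridgehead C5, and the varied group on the alkene carbon C4, next to bridgehead C3.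

Both members' barriers are counted from the separated molecules; each structure is optimised at B3LYP-D3(BJ)/def2-SVP, and the harmonic frequencies are computed on it at the same level; two barriers that lie 1.0 kcal/mol or less apart count as too close to call; the numbers compared are barriers at B3LYP-D3(BJ)/def2-SVP in the gas phase; 298.15 K and 1 atm, ideal gas, are the conditions of the free energies; the free energy, unlike the electronic energy, counts that two separate molecules give up free motion to reach one saddle point. In electronic energy one finds a barrier of 14.5 kcal/mol for the methylthio member and of 17.4 kcal/mol for the hydrogen member: the two lie 2.9 kcal/mol apart, and the methylthio member has the lower barrier. The methylthio member's barrier stands at 28.0 kcal/mol and the hydrogen member's at 28.9 kcal/mol in free energy: the two lie 0.9 kcal/mol apart, too close to call. The change from electronic energy to free energy moves the methylthio member's barrier by +13.5 kcal/mol and the hydrogen member's by +11.5 kcal/mol; with its sign, as the hydrogen member's barrier less the methylthio member's, the gap reads +2.9 kcal/mol and then +0.9 kcal/mol: a move of 2.0 kcal/mol. Over 533 counted pairs, made of 315 reactions of this class, 13.3 kcal/mol is the median size of a barrier's move and 0.6 kcal/mol that of a gap's; eight of ten gaps move by 1.9 kcal/mol or less; where the gap is called in electronic energy, in 344 pairs, the order holds in free energy in 265, turns in 4 and is too close to call in 75; this pair is one of those counted. As for a further pair of this class, the gap in free energy is estimated as the gap in electronic energy, plus or minus 1.9 kcal/mol in eight cases of ten; against a gap's 0.6 kcal/mol, a barrier's own median move is 13.3 kcal/mol: twice as much or more; the 1.9 kcal/mol comes from the spread of the gaps' moves and says nothing of the error of the harmonic treatment. This pair's gap moves by 2.0 kcal/mol, beyond the allowance of 1.9 kcal/mol; the methylthio member has the lower barrier in electronic energy; in free energy the two are too close to call.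

How often such an estimate holds was counted on some computed cases of the class; for further cases it may hold less often.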